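`C[Si](C)(C)[c:9]1c(=O)o[cH:2][cH:7][cH:1]1.[CH:8]#[CH:4]>>C[Si](C)(C)[C@:9]12C(=O)O[C@H:2]([CH:7]=[CH:1]1)[CH:4]=[CH:8]2`

`C[Si](C)(C)[c:9]1c(=O)o[cH:2][cH:7][cH:1]1.Br[C:8]#[CH:4]>>C[Si](C)(C)[C@@:9]12C(=O)O[C@@H:2]([CH:7]=[CH:1]1)[CH:4]=[C:8]2Br`

As drawn, from left to right, either reaction is a Diels-Alder reaction of a 2-pyrone with an alkyne.

Both reactions start from the same diene, a six-membered lactone ring of five carbons and one oxygen, with a trimethylsilyl group on C9. C9 is bonded to the carbonyl carbon of the lactone, C2 at the other end of the diene is bonded to the ring oxygen, and C1 and C7 run between them. The partner in the hydrogen member is plain acetylene, with C8 and C4 joined by a triple bond and a hydrogen on each. The partner in the bromo member is bromoacetylene, the same two carbons with a bromine on C8. In both members two new bonds form, C9-C8 and C2-C4, and no bond breaks as drawn. C9-C1 and C7-C2 drop to single bonds, C1-C7 rises to a double bond, and C8-C4 goes from triple to double. The one change between the members is the group on C8: hydrogen in one, bromine in the other. It stands directly on a reacting atom, the carbon that gains the new bond to C9. Each product is a bridged bicyclic lactone with C9 and C2 as bridgeheads, joined through the lactone unit, through C1-C7 and through C8-C4.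

Each structure is the one optimised at B3LYP-D3(BJ)/def2-SVP, whatever the level of its energy; at 1.0 kcal/mol or less a gap counts as too close to call; a barrier means, for both members, the height above the separated molecules; the kind of energy and the medium stay the same throughout: electronic energy, in the gas phase. The hydrogen member's barrier stands at 19.4 kcal/mol and the bromo member's at 20.3 kcal/mol at B3LYP-D3(BJ)/def2-SVP: the two lie 0.9 kcal/mol apart, too close to call. At B3LYP-D3(BJ)/def2-TZVP the calculation gives 22.5 kcal/mol for the hydrogen member and 23.7 kcal/mol for the bromo member; the gap is 1.2 kcal/mol, and the lower barrier is the hydrogen member's. With the change of level the hydrogen member's barrier moves by +3.1 kcal/mol and the bromo member's by +3.4 kcal/mol; the gap between the two, counted as the bromo member's barrier less the hydrogen member's, changes from +0.9 kcal/mol to +1.2 kcal/mol, by 0.3 kcal/mol. Over 533 counted pairs, made of 315 reactions of this class, the same change of level moves a barrier by 3.7 kcal/mol in the median and a pair's gap by 0.5 kcal/mol, sizes without sign; eight of ten gaps move by 1.0 kcal/mol or less; of the 344 pairs whose gap is called at B3LYP-D3(BJ)/def2-SVP, the order is kept at B3LYP-D3(BJ)/def2-TZVP by 296, turned round by none and too close to call for 48; this pair is one of those counted. Where a further pair of the class comes in, take the gap at B3LYP-D3(BJ)/def2-SVP as the estimate of the gap at B3LYP-D3(BJ)/def2-TZVP, usually to within 1.0 kcal/mol; against a gap's 0.5 kcal/mol, a barrier's own median move is 3.7 kcal/mol: twice as much or more; none of these numbers says how accurate either level is. This pair's own move of the gap, 0.3 kcal/mol, lies within the 1.0 kcal/mol of eight in ten; at B3LYP-D3(BJ)/def2-SVP the two are too close to call; at B3LYP-D3(BJ)/def2-TZVP the hydrogen member has the lower barrier.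

How often such an estimate holds was counted on some computed cases of the class; for further cases it may hold less often.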